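As drawn, `C=C[N:1]=[N+:4]=[N-:6].COC(=O)O[CH:2]=[C:8](C)C>>C=C[N:1]1[N:4]=[N:6][C@H:2](OC(=O)OC)[C:8]1(C)C` and `C=C[N:1]=[N+:4]=[N-:6].CCOC(=O)[CH:2]=[C:8](C)C>>C=C[N:1]1[N:4]=[N:6][C@@H:2](C(=O)OCC)[C:8]1(C)C` share the azide `C=C[N:1]=[N+:4]=[N-:6]`, with its vinyl group on N1, and an alkene whose C8 bears two methyl groups. The one change is the group on C2: a methoxycarbonyloxy group, attached through oxygen, in `COC(=O)O[CH:2]=[C:8](C)C`, and an ethoxycarbonyl group, attached through its carbonyl carbon, in `CCOC(=O)[CH:2]=[C:8](C)C`. N1-C8 and N6-C2 form, closing a ring of five atoms, and the varied group sits directly on C2, one end of a new bond.

From the structures alone, the forecaster reasoned that the conjugated ester would withdraw density from C2 and C8 and lower the empty orbital of the alkene. Pairing N1 with C8 and N6 with C2 was expected to suit such an alkene. For the methoxycarbonyloxy member, the forecaster argued that the oxygen on C2 would push density into the double bond. Placing N6 on that carbon should then be a mismatch and should raise the barrier. The forecaster concluded that the ethoxycarbonyl member would have the lower barrier, and it guessed a definite gap between the two.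

Energies are given in electronic energy at ωB97M-V/def2-TZVP//B3LYP-D3(BJ)/def2-SVP in the gas phase and a barrier is counted from the separated molecules, unless something else is named. The blind forecast that the ethoxycarbonyl member would have the lower barrier holds: the barrier in electronic energy above the separated molecules at ωB97M-V/def2-TZVP//B3LYP-D3(BJ)/def2-SVP in the gas phase for the ethoxycarbonyl member, 19.3 kcal/mol, is lower than that for the methoxycarbonyloxy member, 22.4 kcal/mol. The barrier in electronic energy above the separated molecules at ωB97M-V/def2-TZVP//B3LYP-D3(BJ)/def2-SVP in the gas phase of the ethoxycarbonyl member lies 3.1 kcal/mol below that of the methoxycarbonyloxy member. On the size of the difference, the blind forecast of 4.0 kcal/mol for the gap by which the ethoxycarbonyl member would lie below the other, both barriers taken in electronic energy above the separated molecules at ωB97M-V/def2-TZVP//B3LYP-D3(BJ)/def2-SVP in the gas phase, came out 0.9 kcal/mol too large, which counts as a hit.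

The bond orders are of Wiberg's kind, in the IAO basis and the charges are IAO charges, at B3LYP-D3(BJ)/def2-SVP. The varied group stands on C2. The bond to ask about next is N6-C2. In the optimised structures, N6-C2 at the transition state of the methoxycarbonyloxy member, 2.10 Å, is shorter than that bond at the transition state of the ethoxycarbonyl member, 2.17 Å. At the other new bond, N1-C8 at the transition state of the ethoxycarbonyl member, 2.11 Å, is shorter than that bond at the transition state of the methoxycarbonyloxy member, 2.20 Å. Within the methoxycarbonyloxy member, N1-C8 at the transition state of the methoxycarbonyloxy member, 2.20 Å, is longer than N6-C2, 2.10 Å. Within the ethoxycarbonyl member, N1-C8 at the transition state of the ethoxycarbonyl member, 2.11 Å, is shorter than N6-C2, 2.17 Å. As for progress along these two bonds, N1-C8 and N6-C2 are about equally far along at the transition state of the ethoxycarbonyl member. The transition state is early in both members. For where the step ends, the calculation finds that the reaction energy in electronic energy between the separate, relaxed molecules of the two sides at ωB97M-V/def2-TZVP//B3LYP-D3(BJ)/def2-SVP in the gas phase for the ethoxycarbonyl member, -26.3 kcal/mol, is higher than that for the methoxycarbonyloxy member, -31.2 kcal/mol. For the level that supplied the geometries, the barrier in electronic energy above the separated molecules at B3LYP-D3(BJ)/def2-SVP in the gas phase for the methoxycarbonyloxy member, 15.7 kcal/mol, is higher than that for the ethoxycarbonyl member, 13.2 kcal/mol.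

On C2, the carbon that carries the varied group, the calculation shows that the charge on C2 at the transition state of the ethoxycarbonyl member, -0.22 e, is more negative than that at the transition state of the methoxycarbonyloxy member, 0.03 e. Across the forming bond, on N6, the charge on N6 at the transition state of the ethoxycarbonyl member, -0.13 e, is more positive than that at the transition state of the methoxycarbonyloxy member, -0.16 e. At C8, the carbon with the two methyl groups, the charge on C8 at the transition state of the methoxycarbonyloxy member, 0.07 e, is more negative than that at the transition state of the ethoxycarbonyl member, 0.12 e. Does the charge on C8 at the transition state go along with the barrier here?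

In this pair the lower barrier in electronic energy above the separated molecules at ωB97M-V/def2-TZVP//B3LYP-D3(BJ)/def2-SVP in the gas phase goes with the more positive charge on C8 at the transition state.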